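`CC(C)[CH:8](C(C)C)[S:4][S@:9](C)=[O:3]`

Two isopropyl groups and the hydrogen H8 sit on C8, which also bears the sulfur S4, and S4 is bonded to S9, a sulfur of defined configuration as drawn that carries a methyl group and the doubly bonded oxygen O3: `CC(C)[CH:8](C(C)C)[S:4][S@:9](C)=[O:3]>>CC(C)[C:8](C(C)C)=[S:4].C[S:9][OH:3]`. As drawn, from left to right, this step is a syn elimination of a thiosulfinate over five centres, giving a thiocarbonyl compound and a sulfenic acid. The reactant is an open chain as drawn, and the atoms C8, S4, S9 and O3 link H8 at one end of that sequence to O3 at the other. The H8-C8 bond breaks, H8 passes to O3, and the H8-O3 bond forms. The S4-S9 bond breaks, and the one molecule becomes two. C8-S4 rises to a double bond, and C8 ends with three neighbours: S4 and one carbon of each isopropyl group. S9-O3 drops to a single bond, and S9 ends with two neighbours: the methyl carbon and O3. At the saddle point the reacting atoms H8, C8, S4, S9 and O3 form a ring of five atoms. As its zero a barrier has the reactant at its lowest located minimum; a solvent model enters by single points alone, on the geometries optimised in the gas phase; all barriers rest on electronic energies from B3LYP-D3(BJ)/def2-SVP. This step has a barrier of 16.6 kcal/mol in the gas phase and one of 17.9 kcal/mol in a conductor-like polarizable continuum model of acetonitrile, and the shift is +1.3 kcal/mol. Across the 89 steps counted in this class, the shift of the barrier has +0.9 kcal/mol as its median and +0.1 kcal/mol to +1.5 kcal/mol as the span of eight in ten; this step belongs to those counted and lies within that span. If a further step of this class is in question, its barrier in the gas phase plus 0.9 kcal/mol stands for the one in the conductor-like model of acetonitrile, the margin being 0.8 kcal/mol, the farthest that the span runs from its median; what the margin covers is the shift's spread among the counted steps, not a model's error; more than half of the median shift is margin here (0.8 kcal/mol of 0.9 kcal/mol): the direction carries to a further step, the size much less so. With this step's own numbers the rule reads 16.6 kcal/mol plus 0.9 kcal/mol, or 17.5 kcal/mol; computed in the conductor-like model of acetonitrile, the barrier is 17.9 kcal/mol, and that leaves 0.4 kcal/mol, inside the margin; had nothing been added, 1.3 kcal/mol would lie between the two. The def2-SVP basis is too small for the bonds of oxidised sulfur. This step's gas-phase barrier is better taken from ωB97M-V/def2-TZVP, which on the same geometries gives 28.3 kcal/mol.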